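At the reactant end of the path stand two partners. One is the six-membered ring `CO[c:4]1nc[cH:3][n:7][n:2]1`, which holds three nitrogen atoms: N2 and N7 are bonded to each other, and the third nitrogen lies between C4 and the unlabelled ring carbon next to C3. C4 carries the methoxy group, and C3 bears a hydrogen. The other partner is the alkyne `Brc1ccc(C[C:5]#[CH:6])cc1`, whose triple bond joins C5 and C6; C5 carries a methylene group linked to a bromophenyl ring, and C6 bears a hydrogen.

The reaction as drawn is `CO[c:4]1nc[cH:3][n:7][n:2]1.Brc1ccc(C[C:5]#[CH:6])cc1>>CO[c:4]1nc[cH:3][cH:6][c:5]1Cc1ccc(Br)cc1.[N:7]#[N:2]`. Read from left to right, C4-C5 and C3-C6 form, C4-N2 and N7-C3 break, and N2 and N7 leave as `[N:7]#[N:2]`. The ring of `CO[c:4]1nc[cH:3][cH:6][c:5]1Cc1ccc(Br)cc1` has six members and one nitrogen atom, with C5 and C6 in the places of N2 and N7. The drawing names the atoms and leaves the course of the change open. As drawn, from left to right, this step is a Diels-Alder reaction of a triazine or pyridazine with an alkyne in which dinitrogen leaves in the same kinetic step. From the saddle point the path followed at this level leads down to the aromatic ring and dinitrogen and passes the bicyclic adduct's geometry without stopping at a minimum.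

Throughout what comes, unless something else is named, barriers are counted from the complex of the two partners and given in electronic energy, in the gas phase, at B3LYP-D3(BJ)/def2-SVP. Likewise, charges are IAO charges and bond orders are Wiberg bond orders in the IAO basis. The distances to read are those between C4 and C5 and between C3 and C6, beside the ring bonds C4-N2 and N7-C3: at 1% of the stretch of the path in which the bonds change, the electronic energy at B3LYP-D3(BJ)/def2-SVP in the gas phase is 19.7 kcal/mol above the complex of the two partners, with C4-C5 at 2.58 Å (bond order 0.07), C3-C6 at 2.34 Å (0.12), C4-N2 at 1.36 Å (1.30), N7-C3 at 1.35 Å (1.39).

Where along the path does the transition state stand? The transition state lies at 18% of the stretch of the path in which the bonds change. That saddle point carries a barrier of 29.0 kcal/mol in electronic energy above the complex of the two partners at B3LYP-D3(BJ)/def2-SVP in the gas phase. Beside it stands a barrier of 31.3 kcal/mol in electronic energy above the complex of the two partners at ωB97M-V/def2-TZVP//B3LYP-D3(BJ)/def2-SVP in the gas phase. The path runs in two stages through a single transition state, with no minimum between them.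

How far have the bond changes come at the saddle point? Judged by how far the bond changes have come at the transition state, 20% on average (under 40% early, over 60% late), the transition state is early; the per cent of the stretch says where it lies on the way, which is another measure. Which has come further there, C3-C6 or C4-N2? At the transition state, C3-C6 is further along than C4-N2.

Do the forming and the breaking bonds change together or one after the other? Along the path C4-C5 changes before C4-N2, and along the path C3-C6 changes before N7-C3. Where in the stretch do C4-C5 and N7-C3 reach the midpoint of their change? C4-C5 has made half of its change by 37% of the stretch of the path in which the bonds change, and N7-C3 has made half of its change by 66% of that stretch. And the two ring bonds C4-N2 and N7-C3, do they change together or apart? Along the path N7-C3 and C4-N2 change together.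

The ring bonds C4-N2 and N7-C3 are the ones to read next, beside C4-C5 and C3-C6: at 74% of the stretch of the path in which the bonds change, the electronic energy at B3LYP-D3(BJ)/def2-SVP in the gas phase is 22.2 kcal/mol below the complex of the two partners, with C4-C5 at 1.47 Å (bond order 1.07), C3-C6 at 1.46 Å (1.15), C4-N2 at 1.82 Å (0.49), N7-C3 at 1.82 Å (0.51). The path goes on beyond the point at 74% of that stretch: the energy there is still 71.3 kcal/mol above the minimum at the product end of the path. The step as a whole comes with a -93.5 kcal/mol reaction energy in electronic energy between the minima at the two ends of the path at B3LYP-D3(BJ)/def2-SVP in the gas phase.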